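The ethyl member: `CC[C:2]1=[CH:7][CH2:3][N:4]=[N:1][C@H:5]1c1ccccc1>>CC/[C:2]([CH:7]=[CH2:3])=[CH:5]\c1ccccc1.[N:4]#[N:1]`. The fluoro member: `F[C:2]1=[CH:7][CH2:3][N:4]=[N:1][C@H:5]1c1ccccc1>>F/[C:2]([CH:7]=[CH2:3])=[CH:5]\c1ccccc1.[N:4]#[N:1]`. One class holds both reactions shown: taken from left to right as drawn, either one is a retro-Diels-Alder loss of dinitrogen from a 3,6-dihydropyridazine to a diene.

Both the ethyl member and the fluoro member start from one molecule, a six-membered ring with two nitrogen atoms side by side and a phenyl group on one ring carbon, and both end as two molecules, an open-chain diene and dinitrogen. The phenyl group is on C5 on either side. The same bonds change in both. C3-N4 and C5-N1 break, which opens the ring and leaves N1 and N4 as dinitrogen. N1-N4, drawn double on the left-hand side, is triple on the right-hand side. C3-C7 rises to a double bond and C2-C5 rises to a double bond, while C7-C2 drops to a single bond. The right-hand side joins no pair of atoms that is unjoined on the left-hand side. One group is changed: the ethyl member has an ethyl group on C2, the fluoro member a fluoro group on C2. On the left-hand side, C2 is a ring carbon whose neighbour C5 holds the breaking bond to N1, and C2 is itself an atom whose bonds change. On the right-hand side the group stays on C2, the diene carbon between C7 and C5.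

A difference of 1.0 kcal/mol or less is too close to call; above that, the lower reaction energy is the more negative or less positive one; only the level changes; the reaction energies stay electronic and in the gas phase; the four numbers rest on the structures optimised at B3LYP-D3(BJ)/def2-SVP; right-hand side less left-hand side, taken between the separate, relaxed molecules of the two sides: that is either member's reaction energy. At B3LYP-D3(BJ)/def2-SVP the reaction energy of the ethyl member is -32.7 kcal/mol and that of the fluoro member -39.6 kcal/mol: the fluoro member is lower in reaction energy by 6.9 kcal/mol. Taken at B3LYP-D3(BJ)/def2-TZVP, the reaction energy is -39.0 kcal/mol in the ethyl member's case and -44.7 kcal/mol in the fluoro member's; the difference comes to 5.7 kcal/mol, and the lower value belongs to the fluoro member. The fluoro member's reaction energy less the ethyl member's equals the energy of an exchange on paper, in which the fluoro member's reaction runs forwards and the ethyl member's backwards. Putting B3LYP-D3(BJ)/def2-TZVP in place of B3LYP-D3(BJ)/def2-SVP shifts the ethyl member's reaction energy by -6.3 kcal/mol and the fluoro member's by -5.1 kcal/mol; with its sign, the difference is -6.9 kcal/mol before and -5.7 kcal/mol after the change, 1.2 kcal/mol apart. For this class the count runs over 315 pairs, which draw on 253 reactions: a pair's difference changes by a median of 0.3 kcal/mol, against 6.1 kcal/mol for a reaction energy alone, both as sizes; in eight pairs out of ten the change is 0.7 kcal/mol or less; ranking is possible at B3LYP-D3(BJ)/def2-SVP for 240 pairs: at B3LYP-D3(BJ)/def2-TZVP the ranking comes out the same in 224, opposite in none, too close to call in 16; this pair was itself counted for the class. For one more pair from the class, take the difference as it stands at B3LYP-D3(BJ)/def2-SVP and use that value at B3LYP-D3(BJ)/def2-TZVP: eight pairs out of ten stay within 0.7 kcal/mol; in 224 of the 240 ranked pairs the lower member stays the same; for a single reaction energy the median shift is 6.1 kcal/mol: at least twice a difference's 0.3 kcal/mol; the counts compare one setting with the other and give no verdict on either level. This pair's own difference changes by 1.2 kcal/mol between the two settings, outside the rule's 0.7 kcal/mol; and the fluoro member keeps the lower reaction energy from B3LYP-D3(BJ)/def2-SVP to B3LYP-D3(BJ)/def2-TZVP.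

How often such an estimate holds was counted on some computed cases of the class; for further cases it may hold less often.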